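I begin with what is drawn. The reactant is `CC(=C=CO)C(C)(C)C`, with labels `C[C:6](=[C:4]=[CH:1]O)[C:8](C)(C)[CH3:5]`. It is an allene. C1 is one terminus and bears a hydroxyl group and one hydrogen. C4 is the central allene carbon. C6 is the other terminus and bears a methyl group and the quaternary carbon C8. C8 bears three methyl groups, and one of them is C5 with H5 on it.

The products are `[CH2:5]=[C:8](C)C` and `C[C:6]#[C:4][CH2:1]O`. I compare the pictures. C1-H5 forms. C5-H5 breaks. C8-C6 breaks. C8-C5 rises to a double bond in the alkene product. C6-C4 is a triple bond in the alkynol. C1-C4 drops to a single bond. I count the reacting atoms: C1, C4, C6, C8, C5, H5. They form a ring of six atoms at the transition state. I commit to that: one hydrogen handed across a six-membered ring, one carbon-carbon bond cleaved, two fragments.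

What would one expect from the structures alone? The forecaster reasoned that the methyl groups on C8 should stabilise developing positive or radical character there as C8-C6 stretches. It reasoned that C8-C6 should therefore be stretched a good deal at the saddle point, and it expected the new C1-H5 bond to be long still. The forecaster concluded that C8-C6 would be further along than C1-H5. For the barrier, the forecaster thought that the substitution on C8 and the allene as hydrogen acceptor should bring it down from what a plain hydrocarbon case would need.

Now the saddle point itself. I ask where H5 sits between its two carbons. The calculation gives the answer that C1-H5 at the transition state, 1.37 Å, and C5-H5, 1.37 Å, are about the same. On the new bond to hydrogen: the blind forecast of 1.40 Å for C1-H5 at the transition state came out 0.03 Å too long, which counts as a hit. Next I ask about the carbon-carbon bond, and the calculation puts C8-C6 at 2.33 Å. On that distance: the forecast of 2.15 Å for C8-C6 came out 0.18 Å too short.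

Lengths of different kinds of bond are awkward to set side by side. I turn to bond orders. A word on what they are: bond orders are Wiberg bond orders in the IAO basis and charges are IAO charges, at B3LYP-D3(BJ)/def2-SVP on the data set's geometries. For the two bonds to hydrogen, the calculation finds that C1-H5 stands at 47% of its change in bond order at the transition state, and C5-H5 stands at 51% of its change in bond order. For the cleaving carbon-carbon bond, C8-C6 stands at 66% of its change in bond order. Between the two breaking bonds the calculation says that C8-C6 is further along than C5-H5 at the transition state. On the carbon-carbon bond against the forming bond: the blind forecast that C8-C6 would be further along than C1-H5 at the transition state has the numbers leaning in its favour: they put C8-C6 ahead, though not by enough on every measure for a firm call. Where does the saddle point stand between the two sides? By the calculation, the three forming and breaking bonds have made 55% of their change in bond order on average at the transition state, and this is a central transition state.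

Now the energies. I fix the convention once: unless something else is named, an energy here is an electronic energy at B3LYP-D3/TZVP in the gas phase, and a barrier is counted from the reactant as the data set optimised it on its own. Bond orders and charges are ours, at B3LYP-D3(BJ)/def2-SVP on the geometries of the RGD1 data set; the energies are that set's own, at B3LYP-D3/TZVP; the set assigned the saddle point to this reaction with a trained classifier, and it reports no path followed from it at a DFT level. How high is the climb? The calculation gives a barrier in electronic energy at B3LYP-D3/TZVP in the gas phase (above the reactant as the data set optimised it on its own) that comes to 55.8 kcal/mol. On the height: the blind forecast of 43.0 kcal/mol for the barrier in electronic energy at B3LYP-D3/TZVP in the gas phase (above the reactant as the data set optimised it on its own) came out 12.8 kcal/mol too low. How do the two sides compare? The calculation gives a reaction energy of 23.4 kcal/mol in electronic energy at B3LYP-D3/TZVP in the gas phase (between the molecules of the two sides, each as the data set optimised it on its own). For the way back, from the alkene and the alkynol, the calculation gives a 32.4 kcal/mol reverse barrier in electronic energy at B3LYP-D3/TZVP in the gas phase (above the separate products, each as the data set optimised it on its own).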